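Question: for the rearrangement `C[C:4](=[CH2:2])[O:9][CH2:7]/[CH:1]=[CH:5]/C1CCCC1>>C[C:4]([CH2:2][C@@H:5](C1CCCC1)[CH:1]=[CH2:7])=[O:9]`, what would one forecast from the structures alone for the barrier, for the lengths of the two critical bonds and for the position of the transition state, and what does the calculation return on each item?

The forecaster thought at once of a pericyclic shift within an allyl vinyl ether. The drawn structures support the bookkeeping. In the reactant `C[C:4](=[CH2:2])[O:9][CH2:7]/[CH:1]=[CH:5]/C1CCCC1` the oxygen O9 links the vinyl carbon C4 to the allylic methylene C7. C4 bears a methyl group and is doubly bonded to the methylene C2. C7 is joined to C1, and C1 is doubly bonded to C5, which bears the cyclopentyl ring. In the product `C[C:4]([CH2:2][C@@H:5](C1CCCC1)[CH:1]=[CH2:7])=[O:9]` C2-C5 is a new bond and O9-C7 is lost. C4-O9 rises to a double bond and C7-C1 rises to a double bond. C2-C4 drops to a single bond and C1-C5 drops to a single bond. The reacting atoms C2, C4, O9, C7, C1 and C5 form a ring of six atoms at the transition state, and its shape is a chair.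

On the barrier, the forecaster reasoned that the gain of a carbonyl group should push the step forward, while a strong sigma bond would still have to be partly broken on the way. It reasoned that the methyl group on C4 would steady the developing carbonyl character and bring the barrier down somewhat. The cyclopentyl group on C5 was expected to add a cost to the forming bond, and the forecaster thought that it would also steady positive character growing on the allyl fragment. The forecaster assumed that the functionals in use would sit on the low side of its first estimate, so its final guess should be read as shaded downward.

On the geometry, the forecaster pictured a somewhat dissociative chair. The breaking carbon-oxygen bond was expected to be stretched beyond its equilibrium value. The forming carbon-carbon bond was expected to be still long, and the forecaster thought that the cyclopentyl group would lengthen it further.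

On the position, the forecaster argued that the energy released by the step should pull the transition state toward the reactant side, so it expected an early one.

Now the calculation, beginning with the geometry. For the forming bond, the optimised saddle point has C2-C5 at 2.34 Å at the transition state, against C2-C5 at 1.54 Å at the product end of the path. On this distance, the blind forecast of 2.28 Å for C2-C5 at the transition state was 0.06 Å too short, which counts as a hit. The ether bond starts with O9-C7 at 1.42 Å at the reactant end of the path, and the saddle point shows O9-C7 at 1.92 Å at the transition state. The forecast of 1.96 Å for O9-C7 was 0.04 Å too long, which counts as a hit.

The energy comes next, and it needs a convention: barriers are counted from the reactant at its lowest located minimum; unless something else is named they are given in electronic energy, in the gas phase, at ωB97M-V/def2-TZVP//B3LYP-D3(BJ)/def2-SVP. The climb to the chair saddle point is found as a barrier in electronic energy above the reactant at its lowest located minimum at ωB97M-V/def2-TZVP//B3LYP-D3(BJ)/def2-SVP in the gas phase that comes to 32.7 kcal/mol. As to the height, the blind forecast of 28.0 kcal/mol for the barrier in electronic energy above the reactant at its lowest located minimum at ωB97M-V/def2-TZVP//B3LYP-D3(BJ)/def2-SVP in the gas phase was 4.7 kcal/mol too low. For the step as a whole the calculation returns a reaction energy in electronic energy between the separate, relaxed molecules of the two sides at ωB97M-V/def2-TZVP//B3LYP-D3(BJ)/def2-SVP in the gas phase that comes to -17.9 kcal/mol.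

What remains is where along the change the saddle point lies. A word on terms is due here: by bond order is meant the Wiberg bond order in the IAO basis, by charge the IAO charge, at B3LYP-D3(BJ)/def2-SVP. The two critical bonds show a C2-C5 bond order of 0.31 at the transition state and an O9-C7 bond order of 0.43. Expressed as progress, C2-C5 has made 32% of its change in bond order, and O9-C7 has made 54% of its change in bond order. On average the two forming and breaking bonds stand at 43% of their change in bond order. Concerning the place of the saddle point, the blind forecast that the transition state would be early does not hold: the transition state is central.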